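How high is the barrier that a fluorinated benzene ring must cross to pass through the plane of the fused ring system that carries it? The case is this molecule: `[cH:4]1c(c(c(C)c2[c:3]1[n:5]([cH:8]c(C(O)=O)c2=O)-[c:7]1[c:6](cc(c[cH:2]1)F)[F:9])F)N1CCN[C@@H](C1)C`. The moving bond is N5-C7, which joins the ring nitrogen of the fused bicyclic system to the benzene ring bearing F9.

No bond forms or breaks: this is a rotation about the bond that joins two aromatic rings, through the plane. Next to the axis, C8 bears a hydrogen, C3 belongs to a fused ring, C2 bears a hydrogen and C6 bears a fluorine. Both geometries and energies were produced by a neural network potential named OrbMol v2. The piperazine ring and the methyl groups lie on the far side of the fused system, and the carboxyl group sits on the carbon beside C8.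

The forecaster, shown only the drawing and the motion, likened the axis to a phenyl group on the alpha position of a naphthalene, burdened with an extra ortho fluorine. It judged that H2 pointing at the peri hydrogen H4 was the tightest contact in the flat form and would dominate the strain. F9 facing H8 on the more open side seemed to cost only a little, softened by some attraction to a hydrogen polarised by the electron-poor ring, and this made it the favourable way through the plane. The forecaster also reasoned that the lone pair on N5 was committed to the vinylogous amide of the ring system, so flattening gained almost nothing and the minimum should sit well twisted, somewhat short of perpendicular. It set the distant piperazine, methyl and acid groups aside. Allowing for in-plane splaying of the bonds at the barrier top, it then committed to a figure for the barrier and one for the starting twist.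

The calculation followed the ring from the start to the end. At the transition state C3 faces C2 and C8 faces C6. The scale is gas-phase electronic energy, from the first minimum, unless noted. The step demands a climb of 18.2 kcal/mol in electronic energy to the saddle point and a free energy barrier of 19.4 kcal/mol at 298 K (Grimme's treatment of low modes). The path started from a single starting conformer. On the barrier in electronic energy the forecaster gave 14.0 kcal/mol, which is 4.2 kcal/mol too low. The twist of one ring against the other is about 80° at the start, 16° in the transition structure and about 80° at the end. The forecast of 72° for the twist at the start was about 8° too narrow. Where C3 passes C2, H4···H2 closes to 1.87 Å at the transition state, and where C8 passes C6, H8···F9 closes to 2.15 Å in the transition structure. N5-C7 stays at 1.43 Å throughout. The potential approximates ωB97M-V/def2-TZVPD. The end minus the start comes to 0.1 kcal/mol in electronic energy, and the two count as level. The passage with C3 facing C6 was not computed.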